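Start with the drawings of `C[Si](C)(C)[CH:2]=[N+:5]=[N-:7]` and `COC(=O)[CH:2]=[N+:5]=[N-:7]`. They differ in the group on C2: trimethylsilyl in one, methoxycarbonyl in the other. Their partner is the same `C[C:3]#[C:8]Br`, with bromine on C8 and a methyl group on C3. C2-C8 forms and N7-C3 forms, closing a five-membered ring. The varied group therefore stands directly on a reacting atom, and a new bond forms at that very carbon.

What should such a change do, before any number is known? The forecaster reasoned that the ester group would delocalise the negative charge on C2. It reasoned that this would also stiffen the dipole and weaken the push of C2 toward C8. The forecaster assumed that the reaction would need a good donor in the dipole. The trimethylsilyl group should leave C2 soft and nucleophilic and the dipole easy to bend. It might feel the bromine on C8 as the new bond forms, but that penalty should be smaller than the electronic advantage. The forecaster expected the trimethylsilyl member to have the lower barrier and guessed a size for the gap.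

Energies are given in electronic energy at ωB97M-V/def2-TZVP//B3LYP-D3(BJ)/def2-SVP in the gas phase, unless something else is named, and a barrier is counted from the separated molecules. The blind forecast that the trimethylsilyl member would have the lower barrier holds: the barrier in electronic energy above the separated molecules at ωB97M-V/def2-TZVP//B3LYP-D3(BJ)/def2-SVP in the gas phase for the methoxycarbonyl member, 20.9 kcal/mol, is higher than that for the trimethylsilyl member, 17.7 kcal/mol. As for the size of the difference, the blind forecast of 2.0 kcal/mol for the gap by which the trimethylsilyl member would lie below the other, both barriers taken in electronic energy above the separated molecules at ωB97M-V/def2-TZVP//B3LYP-D3(BJ)/def2-SVP in the gas phase, came out 1.2 kcal/mol too small, which counts as a hit. With trimethylsilyl in place of methoxycarbonyl on C2, the barrier in electronic energy above the separated molecules at ωB97M-V/def2-TZVP//B3LYP-D3(BJ)/def2-SVP in the gas phase of the trimethylsilyl member lies 3.2 kcal/mol below that of the methoxycarbonyl member.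

A barrier alone says nothing about the structure at the top, so the transition states come next. How far has C2-C8, the bond at the varied carbon, come in each member, and how far has N7-C3? The bond orders are of Wiberg's kind, in the IAO basis, at B3LYP-D3(BJ)/def2-SVP, and the two members are about the same in the mean share of their change in bond order that the two forming bonds have made, the share of its change in bond order that C2-C8 has made and the share of its change in bond order that N7-C3 has made, all at the transition state. Where do the two saddle points stand on the path? The transition state is early in both members. How evenly do the two new bonds change? The synchronicity at the transition state of the trimethylsilyl member, 0.81, is smaller than that at the transition state of the methoxycarbonyl member, 0.89.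

Where does each step end? The reaction energy in electronic energy between the separate, relaxed molecules of the two sides at ωB97M-V/def2-TZVP//B3LYP-D3(BJ)/def2-SVP in the gas phase for the methoxycarbonyl member, -51.8 kcal/mol, is higher than that for the trimethylsilyl member, -62.0 kcal/mol. One check remains: do the two barriers look different at the level that produced the geometries? There, the barrier in electronic energy above the separated molecules at B3LYP-D3(BJ)/def2-SVP in the gas phase for the methoxycarbonyl member, 16.3 kcal/mol, is higher than that for the trimethylsilyl member, 12.7 kcal/mol.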